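Which bonds have to be made and broken when the two molecules in `[CH2:4]=[S+:6][O-:9].[CH:7]#[CH:3]>>[CH2:4]1[S:6][O:9][CH:3]=[CH:7]1` react, and what does each atom carry at the end?

Two new bonds have to be made, C4-C7 and O9-C3, while C4-S6 drops to a single bond and C7-C3 drops to a double bond. As drawn, from left to right, this step is a 1,3-dipolar cycloaddition of a sulfine (a thiocarbonyl oxide) to an alkyne.

Look at the sulfine, `[CH2:4]=[S+:6][O-:9]`, as a chain of three heavy atoms. C4 is a methylene carbon carrying two hydrogens, and it is joined by a double bond to S6. S6 is joined by a single bond to O9. S6 carries a formal positive charge, O9 carries a formal negative charge, and C4 is uncharged as drawn. The two hydrogens on C4 are the only atoms beyond the chain, so S6 and O9 bear no substituent at all.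

The partner, `[CH:7]#[CH:3]`, is acetylene. C7 and C3 are joined by a triple bond, and each bears one hydrogen. Neither carbon bears a substituent, so the two ends of this alkyne differ only in which end of the sulfine they meet: C7 meets C4, and C3 meets O9.

What is new in `[CH2:4]1[S:6][O:9][CH:3]=[CH:7]1` is a ring of five atoms, closed by C4-C7 and O9-C3. S6-O9 is drawn as a single bond on both sides of the arrow. C4 now stands in the ring as a methylene carbon between S6 and C7, the ring double bond joins C7 and C3 with one hydrogen on each, and S6 and O9 are formally neutral.

In this class two molecules meet at the saddle point; level, geometries and harmonic frequencies: B3LYP-D3(BJ)/def2-SVP, gas phase; both barriers count from the separated molecules. Vibrations keep half a quantum each even at absolute zero: the zero-point energy; its change on the way to the saddle point goes into the barrier. This reaction's barrier: 11.9 kcal/mol in electronic energy, 13.3 kcal/mol with zero-point energy; the correction is +1.4 kcal/mol. Over 615 counted reactions of the class: a median of +1.0 kcal/mol, +0.7 kcal/mol to +1.3 kcal/mol for four in five. A margin of 0.3 kcal/mol around the electronic barrier plus 1.0 kcal/mol took in at least four in five of these reactions: keep it for a further reaction. For this reaction the sum is 12.9 kcal/mol, the computed barrier 13.3 kcal/mol: a gap of 0.4 kcal/mol, outside the margin. A basis as small as def2-SVP describes oxidised sulfur poorly. B3LYP-D3(BJ)/def2-SVP puts this step's electronic barrier too low: on the same geometries ωB97M-V/def2-TZVP gives 21.7 kcal/mol.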